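Note to self, the step to keep in mind: `C[Si](C)(C)[C@H:1]1[C:6](=O)[CH:9]=[C:7]1c1ccoc1>>C[Si](C)(C)/[CH:1]=[C:7](/c1ccoc1)[CH:9]=[C:6]=O`.

On seeing the structures, the forecaster thought of the furyl ring on C7, which should stabilize the growing pi system and lower the barrier somewhat. The trimethylsilyl group on C1 should help as well, the forecaster thought, by stabilizing partial positive character at C1 as the bond stretches, but that reason is probably mistaken: silicon stabilizes positive charge mainly at a beta carbon, rather than at the carbon it is bonded to. The forecaster expected a barrier moderated slightly by these two groups.

Now the drawing itself, atom by atom. The reactant is a four-membered ring. Going round it, the atoms are C1, C6, C9 and C7. C6 is the carbonyl carbon, C9 carries a hydrogen and is double-bonded to C7, and C1 holds a hydrogen and the silyl group. On the right-hand side the ring is gone: C1 is doubly bonded to C7, which keeps the furyl ring, and C9 links C7 to C6, which still holds its oxygen. So C6-C1 breaks, C7-C1 rises to a double bond, C9-C7 drops to a single bond, and C6-C9 rises to a double bond. As drawn, from left to right, this step is an electrocyclic ring opening of a cyclobutenone to a vinylketene.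

For the transition state, the forecaster expected a spot near the midpoint of the path. It pictured C6-C1 stretched past a single bond but still short of separation, with the new double bonds partly developed.

Now the calculation. What follows is free energy (harmonic, 1 atm) at B3LYP-D3(BJ)/def2-TZVP on geometries from B3LYP-D3(BJ)/def2-SVP in the gas phase wherever nothing else is named, with each barrier counted from the reactant at its lowest located minimum. How high is the climb? The calculation gives a barrier of 18.8 kcal/mol in free energy (harmonic, 1 atm) above the reactant at its lowest located minimum at B3LYP-D3(BJ)/def2-TZVP//B3LYP-D3(BJ)/def2-SVP in the gas phase. The blind forecast of 27.0 kcal/mol for the barrier in free energy (harmonic, 1 atm) above the reactant at its lowest located minimum at B3LYP-D3(BJ)/def2-TZVP//B3LYP-D3(BJ)/def2-SVP in the gas phase was 8.2 kcal/mol too high.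

And the two ends of the path? Between `C[Si](C)(C)[C@H]1C(=O)C=C1c1ccoc1` and `C[Si](C)(C)/C=C(\C=C=O)c1ccoc1` stands a -1.9 kcal/mol reaction energy in free energy (harmonic, 1 atm) between the separate, relaxed molecules of the two sides at B3LYP-D3(BJ)/def2-TZVP//B3LYP-D3(BJ)/def2-SVP in the gas phase.

Next, the geometry of the bond that goes. The optimised structures have C6-C1 measuring 1.57 Å at the reactant end of the path, then C6-C1 measuring 2.18 Å at the transition state. The forecast of 2.10 Å for C6-C1 was 0.08 Å too short, which counts as a hit.

Then the bonding around the ring. Bond orders are Wiberg bond orders in the IAO basis and charges are IAO charges, at B3LYP-D3(BJ)/def2-SVP. Along the path the bonds change in one stage. How far have the bonds come at the saddle point? The ring bonds at the carbonyl carbon carry a bond order of 0.39 for C6-C1 at the transition state and a bond order of 1.37 for C6-C9. Around C7 stand a bond order of 1.32 for C7-C1 and a bond order of 1.32 for C9-C7. C6-C1 stands at 61% of its change in bond order. On where the saddle point sits along the path, the blind forecast that the transition state would be central does not hold: the saddle point is late.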